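We write the step on the board as drawn: `O=c1o[cH:3][cH:5][cH:2][c:6]1F.C[C:8]#[C:4]C=O>>C[C:8]1=[C:4](C=O)[C@H:3]2OC(=O)[C@:6]1(F)[CH:2]=[CH:5]2`. In the ring, C6 carries the fluorine and is bonded to the carbonyl carbon, while C3 is bonded to the ring oxygen. C2 and C5 lie between them. In the other partner, C4 carries the aldehyde group and C8 carries the methyl group. Two bonds form, C6-C8 and C3-C4, and the drawn product has a double bond at C2-C5 and another at C8-C4.

As drawn, from left to right, this step is a Diels-Alder reaction of a 2-pyrone with an alkyne.

Before any numbers, we take the forecaster's reasoning from these structures. The forecaster reasoned that both partners were electron-poor and that the pairing would be only weakly polarized. It thought the barrier would be raised by the fluorine on C6 and by the ring's lost delocalization; it reasoned that the aldehyde on C4 would help. For the sequence, the forecaster mistook C3, with the oxygen beside it, for the most donor-like carbon of the ring, though that oxygen's donation in fact enriches C5 and C6 rather than C3. It reasoned that the pairing of C6 and C8 would be reluctant, given the fluorine and carbonyl at C6 and the methyl group at C8. The forecaster expected C3-C4 to change before C6-C8, with C6-C8 closing afterward on the same slope. The forecaster assumed that both partial bonds would stay in front of their final lengths at the saddle point, so the transition state should lie at a central position. The whole path should run as one continuous stage with no intermediate and no shoulder.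

With that on the board, we follow the calculation from the reactant end. The level is B3LYP-D3(BJ)/def2-SVP in the gas phase and the energies are given in electronic energy, unless something else is named; a barrier is counted from the complex of the two partners. Bond orders are Wiberg bond orders in the IAO basis.

Our eyes go to C6-C8 and C3-C4: at 1% of the stretch of the path in which the bonds change the electronic energy at B3LYP-D3(BJ)/def2-SVP in the gas phase is 11.5 kcal/mol above the complex of the two partners, with C6-C8 at 2.75 Å (bond order 0.04), C3-C4 at 2.57 Å (0.06).

Where does the transition state lie? The transition state comes at 38% of the stretch of the path in which the bonds change. As to its position, the blind forecast that the transition state would be central does not hold: the two forming bonds have made 33% of their change in bond order at the transition state, on average: by that measure (under 40% early, over 60% late) it is early; where it lies on the way, in per cent of the stretch, is another measure.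

What does the climb to it cost? The calculation puts it at a 24.4 kcal/mol barrier in electronic energy above the complex of the two partners at ωB97M-V/def2-TZVP//B3LYP-D3(BJ)/def2-SVP in the gas phase. The path itself carries a 22.4 kcal/mol barrier in electronic energy above the complex of the two partners at B3LYP-D3(BJ)/def2-SVP in the gas phase. The blind forecast of 24.0 kcal/mol for the barrier in electronic energy above the complex of the two partners at B3LYP-D3(BJ)/def2-SVP in the gas phase lies 1.6 kcal/mol over the calculated value and counts as a hit.

Do C3-C4 and C6-C8 change together or one after the other? The blind forecast that C3-C4 would change before C6-C8 along the path has the numbers leaning in its favor: they put C3-C4 ahead, though not by enough on every measure for a firm call. Bond by bond, C3-C4 is half changed at 44% of the stretch of the path in which the bonds change, and C6-C8 is half changed at 58% of that stretch.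

The blind forecast that the path would run in one stage holds: along the path the bonds change in one stage.

Next we return to C6-C8 and C3-C4: at 51% of the stretch of the path in which the bonds change the electronic energy at B3LYP-D3(BJ)/def2-SVP in the gas phase is 18.7 kcal/mol above the complex of the two partners, with C6-C8 at 2.28 Å (bond order 0.40), C3-C4 at 1.88 Å (0.62).

The point at 51% of that stretch is not the path's end: its energy stands 50.8 kcal/mol above the minimum at the product end of the path. The step as a whole has a -32.1 kcal/mol reaction energy in electronic energy between the minima at the two ends of the path at B3LYP-D3(BJ)/def2-SVP in the gas phase.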